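The reactant `C[C:8]1=[C:5](c2ccc(C(F)(F)F)cc2)[CH2:3][C:9](=O)[O:4][CH2:1]1` is a six-membered ring ester. C8 and C5 share the ring double bond; C8 carries a methyl group and C5 a para-trifluoromethylphenyl group. C3 is a methylene bonded to the carbonyl carbon C9, and C1 is a methylene bonded to the ring oxygen O4. The step as drawn is `C[C:8]1=[C:5](c2ccc(C(F)(F)F)cc2)[CH2:3][C:9](=O)[O:4][CH2:1]1>>C[C:8]([C:5](c1ccc(C(F)(F)F)cc1)=[CH2:3])=[CH2:1].O=[C:9]=[O:4]`. The step drawn here, read from left to right, is a retro-hetero-Diels-Alder loss of carbon dioxide from a 3,6-dihydro-2-pyranone to a diene. Two bonds break, C3-C9 and C1-O4. C3-C5 rises to a double bond, C8-C1 rises to a double bond, O4-C9 rises to a double bond, and C5-C8 drops to a single bond.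

The forecaster expected a slow step because two sigma bonds would have to stretch before the new pi bonds could form. Those new pi bonds would include the very strong second carbon-oxygen pi bond of carbon dioxide. The forecaster thought that the methyl and aryl groups should help only modestly by stabilising the developing diene. The forecaster judged that the trifluoromethyl group on the arene should have little net effect. For the overall balance, the forecaster reasoned that the carbon-oxygen pi bonds of carbon dioxide and the conjugation gained in the aryl diene should outweigh the two sigma bonds and the ester stabilisation lost. It expected the step to end downhill.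

Energies are given in electronic energy at ωB97M-V/def2-TZVP//B3LYP-D3(BJ)/def2-SVP in the gas phase, unless something else is named, and a barrier is counted from the reactant at its lowest located minimum. For this saddle point the calculation gives a 44.8 kcal/mol barrier in electronic energy above the reactant at its lowest located minimum at ωB97M-V/def2-TZVP//B3LYP-D3(BJ)/def2-SVP in the gas phase. The blind forecast of 48.0 kcal/mol for the barrier in electronic energy above the reactant at its lowest located minimum at ωB97M-V/def2-TZVP//B3LYP-D3(BJ)/def2-SVP in the gas phase came out 3.2 kcal/mol too high.

The reactant offers a second reference point, the minimum that the path itself reaches at its reactant end. From there the climb comes to a 44.6 kcal/mol barrier in electronic energy above the minimum at the reactant end of the path at ωB97M-V/def2-TZVP//B3LYP-D3(BJ)/def2-SVP in the gas phase.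

The same saddle point can also be taken through other levels of theory. On the geometries optimised at B3LYP-D3(BJ)/def2-SVP, the saddle point's and those of the minima on both sides, the barrier in electronic energy above the reactant at its lowest located minimum in the gas phase comes to 38.7 kcal/mol at B3LYP-D3(BJ)/def2-SVP, 38.8 kcal/mol at B3LYP/6-31G(d), 37.2 kcal/mol at B3LYP-D3(BJ)/6-31G(d), 46.8 kcal/mol at ωB97X-D/def2-SVP and 44.8 kcal/mol at ωB97M-V/def2-TZVP. Three comparisons with the geometry's own level come next. Going from B3LYP-D3(BJ)/def2-SVP to B3LYP/6-31G(d)//B3LYP-D3(BJ)/def2-SVP, in electronic energy in the gas phase, moves the barrier, counted from the reactant at its lowest located minimum, by 0.1 kcal/mol, which counts as about the same. Going from B3LYP-D3(BJ)/def2-SVP to B3LYP-D3(BJ)/6-31G(d)//B3LYP-D3(BJ)/def2-SVP, in electronic energy in the gas phase, lowers the barrier, counted from the reactant at its lowest located minimum, by 1.4 kcal/mol. Going from B3LYP-D3(BJ)/def2-SVP to ωB97X-D/def2-SVP//B3LYP-D3(BJ)/def2-SVP, in electronic energy in the gas phase, raises the barrier, counted from the reactant at its lowest located minimum, by 8.1 kcal/mol.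

The step leads to carbon dioxide and the diene `C=C(C)C(=C)c1ccc(C(F)(F)F)cc1`. The two ends of the path are linked by a reaction energy of 0.0 kcal/mol in electronic energy between the minima at the two ends of the path at ωB97M-V/def2-TZVP//B3LYP-D3(BJ)/def2-SVP in the gas phase. The geometry's own level gives these ends a reaction energy of -0.5 kcal/mol in electronic energy between the minima at the two ends of the path at B3LYP-D3(BJ)/def2-SVP in the gas phase. For the two sides as a whole, the calculation arrives at a reaction energy of 2.5 kcal/mol in electronic energy between the separate, relaxed molecules of the two sides at ωB97M-V/def2-TZVP//B3LYP-D3(BJ)/def2-SVP in the gas phase. The blind forecast of -8.0 kcal/mol for the reaction energy in electronic energy between the separate, relaxed molecules of the two sides at ωB97M-V/def2-TZVP//B3LYP-D3(BJ)/def2-SVP in the gas phase came out 10.5 kcal/mol too low.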